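I start with the drawing: `C=C[N:8]=[N+:4]=[N-:5].CC(=O)[C:6]#[CH:9]>>C=C[n:8]1[n:4][n:5][cH:9][c:6]1C(C)=O`. On the left, N8 is the azide nitrogen that carries the vinyl group, N5 is the terminal nitrogen, and N4 stands between them. On the alkyne, C6 carries the acetyl group and C9 carries one hydrogen. On the right, the vinyl group still stands on N8 and the acetyl group on C6, now neighbours in a ring of five atoms. I read off the new bonds. N8-C6 forms. N5-C9 forms. As drawn, from left to right, this step is a 1,3-dipolar cycloaddition of an azide to an alkyne.

Between the two sides lies a saddle point. The calculation located it, with the minima on both sides, by optimisation at B3LYP-D3(BJ)/def2-SVP. The level is B3LYP-D3(BJ)/def2-SVP in the gas phase, the energies are given in electronic energy and a barrier is counted from the separated molecules, unless something else is named. Every other level here is a single point on those same structures. How high is the barrier at each level? How far does the number differ from one level to another, and in which direction? I take the shifts now and the barriers after them.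

I keep the same functional and take another basis set: from B3LYP-D3(BJ)/def2-SVP to B3LYP-D3(BJ)/def2-TZVP//B3LYP-D3(BJ)/def2-SVP the barrier, counted from the separated molecules, rises by 4.8 kcal/mol; both barriers are in electronic energy in the gas phase. Now I turn to a second functional: from B3LYP-D3(BJ)/def2-SVP to M06-2X/6-31G(d)//B3LYP-D3(BJ)/def2-SVP the barrier, counted from the separated molecules, rises by 4.0 kcal/mol; both barriers are in electronic energy in the gas phase. I keep that functional and take another basis set: from B3LYP-D3(BJ)/def2-SVP to M06-2X/6-311+G(d,p)//B3LYP-D3(BJ)/def2-SVP the barrier, counted from the separated molecules, rises by 6.6 kcal/mol; both barriers are in electronic energy in the gas phase. A third functional comes next: from B3LYP-D3(BJ)/def2-SVP to ωB97X-D/def2-SVP//B3LYP-D3(BJ)/def2-SVP the barrier, counted from the separated molecules, rises by 4.4 kcal/mol; both barriers are in electronic energy in the gas phase. I end with a fourth: from B3LYP-D3(BJ)/def2-SVP to ωB97M-V/def2-TZVP//B3LYP-D3(BJ)/def2-SVP the barrier, counted from the separated molecules, rises by 6.9 kcal/mol; both barriers are in electronic energy in the gas phase.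

Now the barriers themselves, in the same order. The step starts from a 10.0 kcal/mol barrier above the separated molecules, in electronic energy at B3LYP-D3(BJ)/def2-SVP in the gas phase. Beside it I write a 14.8 kcal/mol barrier above the separated molecules, in electronic energy at B3LYP-D3(BJ)/def2-TZVP//B3LYP-D3(BJ)/def2-SVP in the gas phase. The second functional gives a 14.0 kcal/mol barrier above the separated molecules, in electronic energy at M06-2X/6-31G(d)//B3LYP-D3(BJ)/def2-SVP in the gas phase. With its other basis set, the step has a 16.6 kcal/mol barrier above the separated molecules, in electronic energy at M06-2X/6-311+G(d,p)//B3LYP-D3(BJ)/def2-SVP in the gas phase. The third functional gives a 14.4 kcal/mol barrier above the separated molecules, in electronic energy at ωB97X-D/def2-SVP//B3LYP-D3(BJ)/def2-SVP in the gas phase. The fourth gives a 16.9 kcal/mol barrier above the separated molecules, in electronic energy at ωB97M-V/def2-TZVP//B3LYP-D3(BJ)/def2-SVP in the gas phase.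

One question remains: what lies between the two ends of the step? I go through the same order again. I begin with a -77.2 kcal/mol reaction energy between the separate, relaxed molecules of the two sides, in electronic energy at B3LYP-D3(BJ)/def2-SVP in the gas phase. Beside it I write a -68.6 kcal/mol reaction energy between the separate, relaxed molecules of the two sides, in electronic energy at B3LYP-D3(BJ)/def2-TZVP//B3LYP-D3(BJ)/def2-SVP in the gas phase. The second functional gives a -82.1 kcal/mol reaction energy between the separate, relaxed molecules of the two sides, in electronic energy at M06-2X/6-31G(d)//B3LYP-D3(BJ)/def2-SVP in the gas phase. With its other basis set, the step has a -75.4 kcal/mol reaction energy between the separate, relaxed molecules of the two sides, in electronic energy at M06-2X/6-311+G(d,p)//B3LYP-D3(BJ)/def2-SVP in the gas phase. The third functional gives a -83.1 kcal/mol reaction energy between the separate, relaxed molecules of the two sides, in electronic energy at ωB97X-D/def2-SVP//B3LYP-D3(BJ)/def2-SVP in the gas phase. The fourth gives a -75.8 kcal/mol reaction energy between the separate, relaxed molecules of the two sides, in electronic energy at ωB97M-V/def2-TZVP//B3LYP-D3(BJ)/def2-SVP in the gas phase.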